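The forecaster could see the two drawn reactants, the drawn product, the list of bonds that change, and the level and medium at which an answer was wanted. It could see no energy, no length and no bond order. The reaction is `C[C:7](O)=[O:6].N[C:4]#[CH:3]>>C[C:7]1(O)[O:6][C:4](N)=[CH:3]1`. As drawn, one molecule has a methyl group, a hydroxyl group and a doubly bonded oxygen on C7. The other is an alkyne whose terminal carbon is C3 and whose inner carbon C4 bears an amino group. In the product the atoms C7, O6, C4 and C3 make a ring of four. C7-C3 forms and O6-C4 forms. To fix the names, partner A is `C[C:7](=[O:6])O`, which bears O6 and C7, and partner B is `[CH:3]#[C:4]N`, which bears C3 and C4.

The forecaster reasoned that a closure through four centres should avoid a symmetric saddle point, and that the two new bonds would therefore stand at unequal stages there. The forecaster argued that the amino group would push its lone pair into the triple bond and so make C3 the attacking end. The forecaster pictured C7 as the carbon that would be attacked, with O6 expected to take up the negative charge. From this the forecaster concluded that C7-C3 should be the tighter contact at the saddle point. It reasoned that O6-C4 would still be the wider contact there, expected to close only once the charge had been set up. For the barrier, the forecaster thought that the four-centre geometry and an unrelieved separation of charge would cost energy, and that the donation from the amino group would keep the cost from going beyond reach. With one bond advanced and the other still open, the forecaster judged that the transition state would be central.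

The geometry comes before the energy. At the saddle point the reacting atoms form a ring of four atoms, and the carbon-carbon contact is the place to begin: the optimised structure has C7-C3 measuring 1.73 Å at the transition state, against C7-C3 measuring 1.52 Å at the product end of the path. The blind forecast of 2.05 Å for C7-C3 at the transition state is 0.32 Å longer than the calculated value. Across the ring, the carbon-oxygen contact appears with O6-C4 measuring 2.22 Å, and the same pair of atoms ends as O6-C4 measuring 1.36 Å at the product end of the path. On that second distance, the blind forecast of 2.45 Å for O6-C4 at the transition state is 0.23 Å longer than the calculated value.

Lengths alone leave open how much bonding each contact carries. For what comes next, charges are IAO charges and bond orders are Wiberg bond orders in the IAO basis, at B3LYP-D3(BJ)/def2-SVP. In these terms the bond order of O6-C4 at the transition state, 0.13, is smaller than that of C7-C3, 0.62. The other two sides of the ring are described by a C7-O6 bond order of 1.25 at the transition state and a C4-C3 bond order of 2.04. Electron density has moved between the molecules as well: partner B has given up 0.43 e of charge at the transition state. On the oxygen the calculation finds O6 with a charge of -0.47 e at the reactant end of the path and O6 with a charge of -0.72 e at the transition state. As a share of the whole change, C7-C3 has covered 63% of the way to its product bond order, whereas O6-C4 has covered 12% of the way to its product bond order. Over both bonds, on average the two forming bonds stand at 38% of their change in bond order. As to where the saddle point lies on the path, the blind forecast that the transition state would be central does not hold: this is an early transition state.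

What remains is the height of the saddle point. The convention is this: unless something else is named, an energy here is an electronic energy at ωB97M-V/def2-TZVP on geometries from B3LYP-D3(BJ)/def2-SVP in the gas phase, and a barrier is counted from the separated molecules. Bringing each molecule into the shape it has there carries a price, and the electronic distortion energy of partner A at B3LYP-D3(BJ)/def2-SVP in the gas phase, 28.5 kcal/mol, is larger than that of partner B, 11.8 kcal/mol. Between the two deformed molecules the analysis leaves an electronic interaction energy of 0.0 kcal/mol between the two distorted partners at the transition state at B3LYP-D3(BJ)/def2-SVP in the gas phase. On the level of the geometries themselves the step has a barrier in electronic energy above the separated molecules at B3LYP-D3(BJ)/def2-SVP in the gas phase that comes to 40.4 kcal/mol. The single-point energies then yield a barrier in electronic energy above the separated molecules at ωB97M-V/def2-TZVP//B3LYP-D3(BJ)/def2-SVP in the gas phase that comes to 40.9 kcal/mol. The blind forecast of 28.0 kcal/mol for the barrier in electronic energy above the separated molecules at ωB97M-V/def2-TZVP//B3LYP-D3(BJ)/def2-SVP in the gas phase lies 12.9 kcal/mol under the calculated value.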